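Student: Which bonds change in this step, and what sits at the atoms that react?

Tutor: Begin with the groups on the reacting atoms in the drawing: `Cc1ccc([C:7](=O)[O:5]/[CH:4]=[CH:8]\[CH:2]=[N:6]\C)cc1>>Cc1ccc([C:7](=O)[N:6](C)/[CH:2]=[CH:8]\[CH:4]=[O:5])cc1`. As drawn, from left to right, this step is a 1,5-shift of an acyl group from oxygen to nitrogen. The left side is an ester of a benzoic acid. C7 is its carbonyl carbon, it carries a benzene ring with a methyl group para to C7, and its single-bonded oxygen is O5. O5 leads on to a chain of three carbons, C4, C8 and C2, each bearing one hydrogen. C4 is double-bonded to C8, with O5 and C2 drawn cis on that double bond. C2 is double-bonded to N6, an imine nitrogen that carries a methyl group. The right side holds an amide and an aldehyde in one molecule. N6 there bears three carbons: the methyl group, C2 and the carbonyl carbon C7. C4 closes the chain as the aldehyde carbon. Now the bonds, atom by atom. C7 passes from O5 to N6: N6-C7 forms and O5-C7 breaks. Along the chain, C2-C8 rises to a double bond and C8-C4 drops to a single bond. At its two ends, C4-O5 rises to a double bond and N6-C2 drops to a single bond.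

A barrier is counted from the reactant at its lowest located minimum; nothing was optimised in a solvent model: the gas-phase geometries are kept, and the energy in such a model is computed on them as they are; the barriers told here are electronic energies, all at B3LYP-D3(BJ)/def2-SVP. This step's barrier is 13.6 kcal/mol in the gas phase and 12.3 kcal/mol in a conductor-like polarizable continuum model of toluene: the change of medium shifts the barrier by -1.3 kcal/mol. Among the steps counted for the class, 155 in all, the median shift of the barrier is -0.9 kcal/mol; eight of ten lie between -1.5 kcal/mol and -0.2 kcal/mol; this step is one of the counted; it lies within that span. With a further step of the class in view, the barrier in the gas phase less 0.9 kcal/mol serves as the estimate of the one in the conductor-like model of toluene; the margin on that is 0.7 kcal/mol (so far does the span reach from its median); the margin is on the shift alone, not on how true the continuum model is; more than half of the median shift is margin here (0.7 kcal/mol of 0.9 kcal/mol): the direction carries to a further step, the size much less so. For the step at hand, 13.6 kcal/mol less 0.9 kcal/mol gives 12.7 kcal/mol; the barrier computed in the conductor-like model of toluene is 12.3 kcal/mol, a distance of 0.4 kcal/mol, inside the margin; the barrier in the gas phase, left as it is, lies 1.3 kcal/mol from the value computed in the conductor-like model of toluene.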